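`COC(=O)OC[C:3](COC(=O)OC)=[O+:9][O-:6].[OH2:2]`

The reacting carbon C3 carries two identical arms, each a methylene group linked through oxygen to a methyl carbonate group, and it is the carbon of the carbonyl oxide unit in the reaction as drawn: `COC(=O)OC[C:3](COC(=O)OC)=[O+:9][O-:6].[OH2:2]>>COC(=O)OC[C:3](COC(=O)OC)([O:9][OH:6])[OH:2]`. The step drawn here, read from left to right, is an addition of the O-H bond of a single water or alcohol molecule across a carbonyl oxide, computed in the gas phase. The left side holds two molecules. One is `COC(=O)OC[C:3](COC(=O)OC)=[O+:9][O-:6]`, in which C3 is double-bonded to O9; O9 bears a formal positive charge and is single-bonded to the terminal oxygen O6, which bears a formal negative charge. The other is a single water molecule, `[OH2:2]`, whose oxygen O2 holds the hydrogen H2 and one further hydrogen. The right side holds one neutral molecule, `COC(=O)OC[C:3]([OH:2])(COC(=O)OC)[O:9][OH:6]`, drawn with no formal charges. Two bonds are new on the product side. C3-O2 forms, which joins the water oxygen to the carbon. O6-H2 forms, which caps the terminal oxygen with a hydrogen. One bond is gone: O2-H2 breaks, and O2 stays on C3 as a hydroxyl group with its remaining hydrogen. C3-O9 drops to a single bond, and the chain of O9, O6 and H2 is then a hydroperoxy group on C3. C3 has three neighbours on the left and four on the right. Its two arms are identical, so C3 is no stereocentre in the product.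

Everything here is at B3LYP-D3(BJ)/def2-SVP in the gas phase, the geometries and harmonic frequencies too; throughout this class two molecules become one; each reaction energy is the difference between the separate, relaxed molecules of the two sides: what the product side has, less what the reactant side has; each species counts as an ideal gas at 1 atm, 298.15 K. This step's reaction energy: -51.1 kcal/mol in electronic energy, -36.2 kcal/mol in free energy; the correction is +14.9 kcal/mol. Two molecules end as one, so free motion has turned into vibration: the entropy term alone comes to +11.3 kcal/mol; the remaining +3.6 kcal/mol of the correction comes from zero-point energy and thermal enthalpy. Over all 22,021 computed steps in which two molecules become one, whatever their class, none larger than 28 non-hydrogen atoms, the corrections centre on a median of +18.1 kcal/mol, with four in five between +16.1 kcal/mol and +19.7 kcal/mol; so a step of no known class is estimated by its electronic reaction energy plus 18.1 kcal/mol, with 2.0 kcal/mol as the margin. The margin is too narrow for some kinds of joining, though, whose correction is only about 15 kcal/mol. In this class by itself 95 steps are counted: a median correction of +15.4 kcal/mol, with four in five from +13.6 kcal/mol to +16.6 kcal/mol; this step's own correction lies inside that range. The finer rule puts the reaction energy in free energy of a further step of the class at its electronic reaction energy plus 15.4 kcal/mol, margin 1.8 kcal/mol (how far that range reaches from its median); neither margin says how accurate a reaction energy is at this level: each measures the spread of the correction. For this step the count of molecules alone leads to -33.0 kcal/mol, the calculation to -36.2 kcal/mol: a gap of 3.2 kcal/mol, outside the count's margin of 2.0 kcal/mol. The class's rule on this step: -51.1 kcal/mol plus 15.4 kcal/mol gives -35.7 kcal/mol, 0.5 kcal/mol from the computed -36.2 kcal/mol, inside the class's margin of 1.8 kcal/mol; of the two the class's rule lands nearer.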